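`Fc1ccccc1-[c:10]1ccc[c:2]([O:1][CH2:7][CH:9]=[CH2:5])[cH:8]1`

C8-C5 has to be made and O1-C7 has to be broken in `Fc1ccccc1-[c:10]1ccc[c:2]([O:1][CH2:7][CH:9]=[CH2:5])[cH:8]1>>Fc1ccccc1[C:10]1=CC=C[C:2](=[O:1])[C@H:8]1[CH2:5][CH:9]=[CH2:7]`. The step drawn here, read from left to right, is a Claisen-type [3,3]-sigmatropic rearrangement of an allyl vinyl or allyl aryl ether, sulfide or amine. The reactant is an allyl aryl ether. Its benzene ring carries the oxygen O1 on C2, and C8 is the ring carbon beside C2 that bears a hydrogen. C10, the next ring carbon round from C8, carries an ortho-fluorophenyl group, and three unlabelled ring carbons, each with a hydrogen, lead from C10 back to C2. On O1 sits the allyl chain: the methylene C7, then C9, then the terminal methylene C5, with a double bond between C9 and C5. The new bond C8-C5 ties the ring to the terminal carbon of that chain. C2-O1 rises to a double bond, the carbonyl of the product. C7-C9 rises to a double bond, and C9-C5 drops to a single bond. C8-C2 and C10-C8, both bonds of the benzene ring in the reactant, each drop to a single bond. The product is a cyclohexadienone. Its C8 has four single bonds, to C2, C10, C5 and a hydrogen, and it is a stereocentre, drawn with one configuration. C10 keeps the ortho-fluorophenyl group and has a ring double bond to an unlabelled carbon, and a second ring double bond lies between the next two unlabelled carbons on the way to C2. The allyl group on C8 is attached through C5, with C7 as its terminal methylene. At the saddle point, O1, C2, C8, C5, C9 and C7 form a ring of six atoms in a boat shape, and C10 lies outside it. Every structure stays as optimised in the gas phase; a solvent model changes the energy alone; one level serves throughout, B3LYP-D3(BJ)/def2-SVP, and the energies are electronic; each barrier stands above the reactant at its lowest located minimum. For this step the calculation gives a barrier of 36.7 kcal/mol in the gas phase and of 35.7 kcal/mol in a conductor-like polarizable continuum model of toluene; the shift with the change of medium is -1.0 kcal/mol. Looking at all 2,229 counted steps of this class, the median shift of the barrier is -0.6 kcal/mol; eight of ten lie between -1.1 kcal/mol and -0.1 kcal/mol; this step belongs to those counted and lies within that span. When a further step of the class is taken up, take 0.6 kcal/mol off the value in the gas phase, and the result estimates that step's barrier in the conductor-like model of toluene, the margin being 0.5 kcal/mol, the span's greatest distance from the median; the margin is on the shift alone, not on how true the continuum model is; at 0.5 kcal/mol the margin is over half of the median's 0.6 kcal/mol: the rule says which way the barrier shifts rather than how far. With this step's own numbers the rule reads 36.7 kcal/mol less 0.6 kcal/mol, or 36.1 kcal/mol, beside 35.7 kcal/mol computed in the conductor-like model of toluene; the two lie 0.4 kcal/mol apart, inside the margin; without the 0.6 kcal/mol of the rule the gap is 1.0 kcal/mol.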